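The forecaster thought about the triple bond in this reaction: `c12ccccc1nc(nc2NC(C)([C:4]#[CH:9])C)C(Cl)(Cl)Cl.C1CCCCC1[N:2]=[N+:8]=[N-:7]>>[n:7]1[c:4]([cH:9][n:2]([n:8]1)C1CCCCC1)C(C)(Nc1nc(nc2ccccc21)C(Cl)(Cl)Cl)C`. In kind, the step is a cycloaddition of an azide to a terminal alkyne that gives the 1,4-triazole. The forecaster was given the structures, the bonds that change, the method and what was asked, but no number.

What has to be known about that alkyne? The forecaster judged it essentially unactivated. It reasoned that the neighbouring quaternary carbon offered no conjugation. It argued that the ring system with its trichloromethyl group was too remote to polarise the triple bond beyond a weak inductive pull. The cyclohexyl group was thought to be a simple alkyl substituent on the azide.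

What, then, should the barrier cost? The forecaster expected a height close to that of small alkyl azides with simple terminal alkynes. It reasoned that the cost would be mostly the bending of both the azide and the alkyne.

And the bonds themselves? The drawn product shows two new bonds, C9-N2 and C4-N7. C9 is the terminal alkyne carbon, C4 carries the tertiary carbon, N2 bears the cyclohexyl ring and N7 is the terminal azide nitrogen. The forecaster reasoned that N2 carried the largest share of the azide's highest occupied orbital. It expected C9-N2 to be the more advanced of the two, with N2 approaching the terminal carbon. It expected C4-N7 to be the longer, since that bond lay at the substituted alkyne carbon and involved the less nucleophilic terminal nitrogen.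

Each of these claims now needs a number. The source of both geometries and energies is OrbMol v2, a neural network potential. The potential aims to copy ωB97M-V/def2-TZVPD. A small network taught on like steps at the potential's target DFT level corrected geometries and energies alike. Barriers count from the separate molecules, in gas-phase electronic energy.

How do the two sides of the equation compare in energy? The calculation returns a reaction energy that comes to -80.7 kcal/mol between the isolated, relaxed molecules of both sides. And the height that matters for the step? The computed step has an activation barrier of 15.4 kcal/mol. The blind forecast of 20.0 kcal/mol for the barrier lies 4.6 kcal/mol over the calculated value. The barrier belongs to one starting conformer.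

Now the bonds. The charges and the Wiberg bond orders are those of GFN2-xTB. What has become of the triple bond and the azide? The optimised transition state has a bond order of 2.58 for C9-C4 at the saddle, a bond order of 1.50 for N2-N8 and a bond order of 2.05 for N8-N7. What of the two new contacts? That structure carries a bond order of 0.26 for C9-N2 and a bond order of 0.27 for C4-N7.

Lengths need a yardstick. The product has C9-N2 of length 1.35 Å at the end of the path and a C4-N7 distance of 1.36 Å at the path's product end. Where does C9-N2 stand at the saddle point? The computed structure has C9-N2 at 2.16 Å at the transition state. The guess of 2.08 Å for C9-N2 is 0.08 Å shorter than the calculated value. And the remaining new bond? Here the calculation gives C4-N7 of length 2.13 Å at the saddle. The guess of 2.25 Å for C4-N7 is 0.12 Å longer than the calculated value.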